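Take the step as drawn, `F[C:2]1=[CH:11][C@@H:6]2[CH:4]=[CH:5][C@H:3]1[CH2:8][CH2:1]2>>F[c:2]1[cH:11][cH:6][cH:4][cH:5][cH:3]1.[CH2:8]=[CH2:1]`, and ask what sits on or next to the reacting atoms. You find one fluorine, on C2, and C2 is bonded to C3; C3 and C6 each carry one hydrogen, and C8 and C1 are methylene groups.

The step drawn here, read from left to right, is a retro-Diels-Alder loss of an alkene from a bicyclooctadiene to an arene.

What is the molecule on the left? It is a fluorinated bicyclooctadiene, with C3 and C6 as its bridgeheads and C8 and C1 as its saturated two-carbon bridge. And on the right? You have two molecules: fluorobenzene, `F[c:2]1[cH:11][cH:6][cH:4][cH:5][cH:3]1`, and ethene, `[CH2:8]=[CH2:1]`. Which bonds are gone? C6-C1 breaks and C3-C8 breaks, the two single bonds between that bridge and the bridgeheads. What is new? C8-C1 rises to a double bond, the one in ethene. C2, C11, C6, C4, C5 and C3 make up the benzene ring of the product: C6-C11, C6-C4, C2-C3 and C3-C5, drawn single on the left, gain double-bond character, and C11-C2 and C5-C4, drawn double there, become bonds of that ring.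

Geometries, harmonic frequencies and energies are all computed at B3LYP-D3(BJ)/def2-SVP in the gas phase; a reaction energy here is the product side's energy less the reactant side's, taken between the separate, relaxed molecules of the two sides; the class is one in which one molecule becomes two; free energies are for ideal gases at 298.15 K, each species at 1 atm. For this step the calculation gives a reaction energy of -4.4 kcal/mol in electronic energy and of -20.5 kcal/mol in free energy: its correction is -16.1 kcal/mol. -13.0 kcal/mol is the entropy term by itself: splitting one molecule into two trades vibration for translation and rotation; beside the entropy term stands -3.1 kcal/mol of zero-point energy and thermal enthalpy. Leaving the class aside and counting all 8,144 computed steps in which one molecule becomes two, none larger than 24 non-hydrogen atoms, the median correction is -15.1 kcal/mol, four in five from -17.1 kcal/mol to -13.3 kcal/mol; a step of an unknown class can go by this: take 15.1 kcal/mol off its electronic reaction energy, give or take 2.0 kcal/mol. That margin comes from the steps counted, most of which lose a small molecule, and does not hold for every class: many steps that split a molecule take off about 18 kcal/mol. Within the class, over 149 counted steps, the correction has its median at -16.5 kcal/mol; -17.0 kcal/mol to -15.8 kcal/mol holds four of five; this step's own correction lies inside that range. For a further step of the class: take 16.5 kcal/mol off its electronic reaction energy to obtain the one in free energy; margin 0.7 kcal/mol, as far as that range reaches from the median; both margins are on the correction between the two kinds of energy, neither on the level's own error. On this step, by the count of molecules alone, -4.4 kcal/mol less 15.1 kcal/mol gives -19.5 kcal/mol, 1.0 kcal/mol from the computed -20.5 kcal/mol: inside the count's margin of 2.0 kcal/mol. Worked with the class's median, -4.4 kcal/mol less 16.5 kcal/mol comes to -20.9 kcal/mol, 0.4 kcal/mol from the computed -20.5 kcal/mol, inside the class's margin of 0.7 kcal/mol; the nearer estimate is the class's.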